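`C/[CH:7]=[CH:6]/[CH:4]=[CH:1]/CO.CNC(=O)[CH:3]=[CH2:9]`

Study notes to myself: one saddle point, and the several figures that can all be called its barrier. Start with the drawing. The diene chain has a methyl group on C7 at one end and a hydroxymethyl group on C1 at the other. In the second molecule, C3 carries the methylcarbamoyl group and C9 is a methylene end. The reaction as drawn: `C/[CH:7]=[CH:6]/[CH:4]=[CH:1]/CO.CNC(=O)[CH:3]=[CH2:9]>>CNC(=O)[C@@H:3]1[C@H:1](CO)[CH:4]=[CH:6][C@H:7](C)[CH2:9]1`. As drawn, from left to right, this step is a Diels-Alder reaction. Reading across, C7-C9 and C1-C3 are the new bonds, and they close a six-membered ring. C7-C6 and C4-C1 each drop to a single bond, C9-C3 drops to a single bond, and C6-C4 rises to a double bond. At the transition state the reacting atoms form a ring of six atoms, and the shape is endo, with the methylcarbamoyl group as reference.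

Open questions for this step. How high is the barrier? From which starting point is it counted, and how far apart do the possible starting points lie? What happens to the figure when the structures stay as they are and the level of theory changes? What does a solvent continuum do to it? And where does the step end?

The convention for these notes: unless the sentence names something else, read every energy as electronic energy at ωB97M-V/def2-TZVP on geometries from B3LYP-D3(BJ)/def2-SVP in the gas phase and every barrier as measured from the separated molecules. On that footing, the calculation gives a 15.4 kcal/mol barrier above the separated molecules, in electronic energy at ωB97M-V/def2-TZVP//B3LYP-D3(BJ)/def2-SVP in the gas phase.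

Now the starting point. The two partners can also meet in a complex, and that minimum is a zero of its own. Counted from there, the same saddle point carries a 22.5 kcal/mol barrier above the complex of the two partners, in electronic energy at ωB97M-V/def2-TZVP//B3LYP-D3(BJ)/def2-SVP in the gas phase. The gap between the two zeros can also be read at the level that made the geometries. Counted from the complex of the two partners the barrier in electronic energy at B3LYP-D3(BJ)/def2-SVP in the gas phase is 10.9 kcal/mol higher than counted from the separated molecules. The depth of the complex is no sharp number here: in a double-zeta basis close partners borrow each other's basis functions, and that lowers both the complex and the transition state by a few kcal/mol against the separated molecules.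

Next, the level of theory. What does each level make of one fixed set of structures? Keeping the structures of the saddle point and of the minima on both sides as B3LYP-D3(BJ)/def2-SVP gave them, the barrier in electronic energy above the separated molecules in the gas phase is 6.9 kcal/mol at B3LYP-D3(BJ)/def2-SVP, 20.4 kcal/mol at B3LYP/6-31G(d), 13.0 kcal/mol at B3LYP-D3(BJ)/def2-TZVP and 15.4 kcal/mol at ωB97M-V/def2-TZVP. As a shift against the level that made the geometries, from B3LYP-D3(BJ)/def2-SVP to B3LYP/6-31G(d)//B3LYP-D3(BJ)/def2-SVP the barrier, counted from the separated molecules, rises by 13.5 kcal/mol; both barriers are in electronic energy in the gas phase. Next to it, from B3LYP-D3(BJ)/def2-SVP to B3LYP-D3(BJ)/def2-TZVP//B3LYP-D3(BJ)/def2-SVP the barrier, counted from the separated molecules, rises by 6.1 kcal/mol; both barriers are in electronic energy in the gas phase.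

Last, the medium. Two continuum treatments of one solvent come up here. The barrier, counted from the separated molecules, rises by 2.4 kcal/mol on the way from the gas phase into a conductor-like polarizable continuum model of acetonitrile, at B3LYP-D3(BJ)/def2-SVP, in electronic energy, and the barrier, counted from the separated molecules, rises by 2.3 kcal/mol on the way from the gas phase into the SMD (solvation model based on density) continuum model of acetonitrile, at B3LYP-D3(BJ)/def2-SVP, in electronic energy. Then come two treatments of a second solvent. The barrier, counted from the separated molecules, rises by 1.4 kcal/mol on the way from the gas phase into a conductor-like polarizable continuum model of toluene, at B3LYP-D3(BJ)/def2-SVP, in electronic energy, and the barrier, counted from the separated molecules, rises by 1.8 kcal/mol on the way from the gas phase into the SMD (solvation model based on density) continuum model of toluene, at B3LYP-D3(BJ)/def2-SVP, in electronic energy.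

Where does the step lead? The step shows a -36.2 kcal/mol reaction energy between the minima at the two ends of the path, in electronic energy at B3LYP-D3(BJ)/def2-SVP in the gas phase. The step carries a -40.0 kcal/mol reaction energy between the minima at the two ends of the path, in electronic energy at ωB97M-V/def2-TZVP//B3LYP-D3(BJ)/def2-SVP in the gas phase.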